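What can be read off the drawings before any energy is known? The two reactions are `CC[N:9]=[N+:3]=[N-:8].CCOC(=O)C[C:1]#[CH:4]>>CCOC(=O)C[c:1]1[n:8][n:3][n:9](CC)[cH:4]1` and `CC[N:9]=[N+:3]=[N-:8].FC(F)(F)OC[C:1]#[CH:4]>>CC[n:9]1[n:3][n:8][c:1](COC(F)(F)F)[cH:4]1`. The azide `CC[N:9]=[N+:3]=[N-:8]` is the same in both, and C4 carries only its hydrogen. C1 carries a methylene group in both alkynes. On that methylene sits the ethoxycarbonyl group in `[CH:4]#[C:1]CC(=O)OCC` and the trifluoromethoxy group in `[CH:4]#[C:1]COC(F)(F)F`. The changed group therefore stands further off: one saturated carbon lies between it and C1. Two bonds form, N9-C4 and N8-C1, and a ring of five atoms closes.

What should a change at that distance do to the barrier? The forecaster reasoned that the saturated carbon would damp any influence of either group. It reasoned that the trifluoromethoxy group would pull somewhat more strongly through the saturated framework. It expected that pull to favour the trifluoromethoxy member slightly. The forecaster reasoned that the ester carbonyl might accept a little density from the developing ring. It guessed that the carbonyl oxygen could also make a faint contact with the ethyl hydrogens of the azide. The forecaster concluded that these opposing effects would leave the two barriers about the same.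

Here the level is ωB97M-V/def2-TZVP//B3LYP-D3(BJ)/def2-SVP in the gas phase, energies are told in electronic energy and a barrier is measured from the separated molecules, save where something else is named. Setting the two barriers side by side, the blind forecast that the two barriers would come out about the same does not hold: the barrier in electronic energy above the separated molecules at ωB97M-V/def2-TZVP//B3LYP-D3(BJ)/def2-SVP in the gas phase for the trifluoromethoxy member, 16.6 kcal/mol, is lower than that for the ethoxycarbonyl member, 19.2 kcal/mol. The blind forecast of 0.5 kcal/mol for the gap between the two barriers in electronic energy above the separated molecules at ωB97M-V/def2-TZVP//B3LYP-D3(BJ)/def2-SVP in the gas phase came out 2.1 kcal/mol too small. From one member to the other, the barrier in electronic energy above the separated molecules at ωB97M-V/def2-TZVP//B3LYP-D3(BJ)/def2-SVP in the gas phase of the ethoxycarbonyl member lies 2.6 kcal/mol above that of the trifluoromethoxy member.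

What has to be known next is what each transition state looks like. Bond orders are Wiberg bond orders in the IAO basis, at B3LYP-D3(BJ)/def2-SVP. The methylene stands on C1. The bond to ask about is N8-C1, then its partner N9-C4. At the transition state of the ethoxycarbonyl member, N9-C4 and N8-C1 are about equally far along. At the transition state of the trifluoromethoxy member, N9-C4 and N8-C1 are about equally far along. Where on the path do these structures stand? The transition state is early in both members. And how do the two compare bond by bond? The two members are about the same in the mean share of their change in bond order that the two forming bonds have made, the share of its change in bond order that N9-C4 has made, the share of its change in bond order that N8-C1 has made and the synchronicity, all at the transition state.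

Where does the step end? The reaction energy in electronic energy between the separate, relaxed molecules of the two sides at ωB97M-V/def2-TZVP//B3LYP-D3(BJ)/def2-SVP in the gas phase for the trifluoromethoxy member, -78.7 kcal/mol, and that for the ethoxycarbonyl member, -78.3 kcal/mol, are about the same.

One check remains: what do the two barriers look like at the level that supplied the geometries? The barrier in electronic energy above the separated molecules at B3LYP-D3(BJ)/def2-SVP in the gas phase for the trifluoromethoxy member, 11.1 kcal/mol, is lower than that for the ethoxycarbonyl member, 13.9 kcal/mol.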